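I keep staring at this step, `C[Si](C)(C)[C:8]1=[CH:1][CH2:2][C:6](=O)[O:4][C@@H:3]1C>>C[Si](C)(C)/[C:8](=[CH:3]/C)[CH:1]=[CH2:2].O=[C:6]=[O:4]`: what happens in it, and in what order do the bonds change?

Good question, so let us start with the drawing and read off what sits where. The reactant is a six-membered ring. Walk round it from the ring oxygen O4 and you meet C6, C2, C1, C8 and C3, and then O4 again. C6 carries a doubly bonded oxygen and is joined to O4, so these atoms make up the ester group of the ring. C2 is a methylene carbon standing between C6 and C1. C1 carries one hydrogen and is double-bonded to C8. C8 carries the trimethylsilyl group and no hydrogen. C3 carries a methyl group and one hydrogen, and it joins C8 to the ring oxygen O4.

Now look at the right-hand side of the arrow. C6 leaves with both of its oxygens as carbon dioxide. The four carbons C3, C8, C1 and C2 stay behind as a chain, still bearing the trimethylsilyl group on C8 and the methyl group on C3. Two bonds break, C2-C6 and C3-O4. C1-C8 drops to a single bond. C2-C1 rises to a double bond, and so does C8-C3. O4-C6 rises to a double bond as well.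

As drawn, from left to right, this step is a retro-hetero-Diels-Alder loss of carbon dioxide from a 3,6-dihydro-2-pyranone to a diene.

To follow those changes we need a yardstick. The bond orders are of Wiberg's kind, in the IAO basis and the charges are IAO charges.

What might one reason from the drawing alone? The forecaster judged the two breaking bonds to be unequal. Stretching C3-O4 should build positive character on C3. The forecaster reasoned that the methyl group on C3 would stabilize that character. It mistakenly thought that the carbon-silicon bond on the neighbouring C8 would stabilize that character more strongly still, but that bond sits on the middle carbon of the allyl unit and is poorly aligned to help. The departing oxygen of the ester group should be able to carry negative character. Breaking C2-C6 would put negative charge on C2, and the forecaster mistakenly saw little help for it, though C2 is allylic and could share that charge with the silyl-bearing C8. The forecaster concluded that C3-O4 would lengthen ahead of C2-C6. It expected C2-C6 to give way only once the carbon-oxygen bond was largely gone. It expected all of this to run in one stage, with no discrete intermediate.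

The forecaster argued that two sigma bonds would have to be sacrificed before the diene and the carbon dioxide were fully formed. It guessed a value for the barrier from that cost. It thought the step would be roughly thermoneutral to mildly uphill. It inferred a late transition state on the product side of the path. Both breaking bonds should be stretched there, with the new double bonds partly formed.

Now we can walk the path from the reactant end towards the products. Unless something else is named, an energy here is an electronic energy at B3LYP-D3(BJ)/def2-SVP in the gas phase, and a barrier is counted from the minimum at the reactant end of the path.

Put one finger on the carbon-oxygen bond of the ring and another on the bond from C2 to the ester carbon. Those two bonds are the ones to watch. At 1% of the stretch of the path in which the bonds change the electronic energy at B3LYP-D3(BJ)/def2-SVP in the gas phase is 13.0 kcal/mol above the minimum at the reactant end of the path, with C2-C6 at 1.53 Å (bond order 0.94), C3-O4 at 1.60 Å (0.82).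

Now take the same two bonds at a point further along, and set the new numbers beside the ones you have just read. At 50% of that stretch the energy is 41.7 kcal/mol, with C2-C6 at 1.73 Å (bond order 0.69), C3-O4 at 2.20 Å (0.31). The point at 50% of that stretch is not the path's end: its energy stands 38.5 kcal/mol above the minimum at the product end of the path. The calculation gives a 3.2 kcal/mol reaction energy in electronic energy between the minima at the two ends of the path at B3LYP-D3(BJ)/def2-SVP in the gas phase.

Where on this stretch does the transition state lie? The transition state lies at 57% of the stretch of the path in which the bonds change. The blind forecast that the transition state would be late does not hold: judged by how far the bond changes have come, the transition state is central.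

And how high is that saddle point? The calculation finds a barrier of 42.5 kcal/mol in electronic energy above the minimum at the reactant end of the path at B3LYP-D3(BJ)/def2-SVP in the gas phase. Beside it stands a barrier of 49.0 kcal/mol in electronic energy above the minimum at the reactant end of the path at ωB97M-V/def2-TZVP//B3LYP-D3(BJ)/def2-SVP in the gas phase. The blind forecast of 39.0 kcal/mol for the barrier in electronic energy above the minimum at the reactant end of the path at B3LYP-D3(BJ)/def2-SVP in the gas phase lies 3.5 kcal/mol under the calculated value.

That leaves your question about order. Do the two breaking bonds change together or one after the other? C3-O4 reaches half of its change at 41% of the stretch of the path in which the bonds change, and C2-C6 reaches half of its change at 63% of that stretch. C3-O4 is further along than C2-C6 at the transition state. On the sequence, the blind forecast that C3-O4 would change before C2-C6 along the path holds: along the path C2-C6 lags behind C3-O4. The forecast that the path would run in one stage holds: the path has a single stage.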